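Both paths today start from the same two structures, `[CH:5]#[N+:2][S-:4]` and `c1cc([C:9]2=[CH:8]CCC2)ccn1`. One is a chain of three atoms, with C5 at one end, S4 at the other and N2 in the middle; N2 is drawn with a positive formal charge and S4 with a negative one. The other is a five-membered carbon ring with one double bond, C9-C8. C9 carries the pyridine ring, and C8 carries a hydrogen.

What can you do with a chain like that and a double bond? You tie the two ends of the chain to the two carbons of the double bond. Either way the product has a new five-membered ring, fused to the ring that was already there. But there are two ways to match the ends, and that is the fork.

On path 2, C5-C9 forms and S4-C8 forms: `[CH:5]#[N+:2][S-:4].c1cc([C:9]2=[CH:8]CCC2)ccn1>>c1cc([C@@:9]23CCC[C@@H:8]2[S:4][N:2]=[CH:5]3)ccn1`. On path 1 the partners swap, C5-C8 forms and S4-C9 forms: `[CH:5]#[N+:2][S-:4].c1cc([C:9]2=[CH:8]CCC2)ccn1>>c1cc([C@:9]23CCC[C@H:8]2[CH:5]=[N:2][S:4]3)ccn1`. Walk around the new ring of path 2 and you meet C5, N2, S4, C8 and C9, in that order. On path 1 you meet C5, N2, S4, C9 and C8. On both paths C5-N2, drawn as a triple bond, drops to a double bond, and C9-C8 drops to a single bond. What differs is which end of the chain meets the carbon bearing the pyridine ring: C5 on path 2, S4 on path 1.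

A word on terms, for everything you will read about bonds and charges: the charges are IAO charges and the bond orders are of Wiberg's kind, in the IAO basis, at B3LYP-D3(BJ)/def2-SVP. Now you have a few questions to carry along. Where does each transition state stand on the road from reactants to products? How high is each barrier? Do the two new bonds of a path come along evenly? And where does the charge sit?

Take the position on the road. The transition state is early in both paths.

Now you need the heights, and with them one convention for all the energies to come. Unless something else is named, an energy here is an electronic energy at ωB97M-V/def2-TZVP on geometries from B3LYP-D3(BJ)/def2-SVP in the gas phase, and a barrier is counted from the separated molecules. Set the two transition states side by side: from path 1 to path 2 the barrier in electronic energy above the separated molecules at ωB97M-V/def2-TZVP//B3LYP-D3(BJ)/def2-SVP in the gas phase goes down by 1.4 kcal/mol, from 8.3 kcal/mol to 6.9 kcal/mol. At ωB97M-V/def2-TZVP, path 2 is favoured over path 1, of the paths computed.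

Keep the level in mind beside that verdict. Of the levels tried, some name one path and some the other.

What sets the two transition states apart? Begin with what they share: the two paths are about the same in the mean share of their change in bond order that the two forming bonds have made and the charge on S4, all at the transition state. Now to what differs. How evenly do the two new bonds of each path come along? Synchronicity is the measure to read here, and the synchronicity at the transition state of path 2, 0.99, is larger than that at the transition state of path 1, 0.76. Look closer at path 2: at the transition state of path 2, S4-C8 and C5-C9 are about equally far along.

Then the charges, atom by atom. What about C5, the carbon end of the chain? In the calculation, the charge on C5 at the transition state of path 1, -0.06 e, is more negative than that at the transition state of path 2, -0.03 e. The two carbons of the old double bond come next. On path 2 you find -0.11 e on C8 at the transition state of path 2 and -0.03 e on C9. On path 1 the optimised structure has -0.15 e on C8 at the transition state of path 1 and 0.02 e on C9.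

What about the two products? The reaction energy in electronic energy between the separate, relaxed molecules of the two sides at ωB97M-V/def2-TZVP//B3LYP-D3(BJ)/def2-SVP in the gas phase on path 1, -51.1 kcal/mol, and that on path 2, -51.6 kcal/mol, are about the same.

Finally, take the barriers again, now from the level that supplied the geometries. The barrier in electronic energy above the separated molecules at B3LYP-D3(BJ)/def2-SVP in the gas phase on path 1, 2.1 kcal/mol, and that on path 2, 2.7 kcal/mol, are about the same.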